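In `C[BH-:3](C)[N+:6](C1CCC1)=[CH2:8]>>C[B:3](C)[N:6](C1CCC1)[CH3:8]`, H3-C8 has to form and B3-H3 has to break.

The step drawn here, read from left to right, is a hydride shift from boron to carbon in the Lewis adduct of a borane and an imine. The step starts from the Lewis adduct of the borane and the imine, and the B-N bond stays; the saddle point and the path are computed here for that adduct alone, in the gas phase.

What sits at the reacting atoms in the reactant? B3 bears two methyl groups and the hydrogen H3, and its fourth bond goes to N6. It carries the formal negative charge. N6 carries the formal positive charge, so the two charges stand on neighbouring atoms of a molecule that is neutral overall. Besides its bond to B3, N6 bears a cyclobutyl group and is joined by a double bond to C8. C8 is a methylene end with two hydrogens of its own.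

What is new in the product? C8-N6 drops to a single bond, and C8, now bearing the former H3, is a methyl group on N6. B3 has three bonds, and neither B3 nor N6 bears a formal charge.

Electronic energies in the gas phase, barriers from the reactant at its lowest located minimum; both levels on geometries from B3LYP-D3(BJ)/def2-SVP. This step's barrier reads 27.5 kcal/mol at B3LYP-D3(BJ)/def2-SVP and 28.0 kcal/mol at B3LYP-D3(BJ)/def2-TZVP, a move by +0.5 kcal/mol. The 108 steps of its class computed alike show +0.3 kcal/mol in the median for that change, eight of ten between -0.4 kcal/mol and +0.7 kcal/mol: this step lies inside that span. The class's median move, +0.3 kcal/mol, is slight, and the allowance is what counts; on a next step computed alike the B3LYP-D3(BJ)/def2-SVP barrier and the class's median together estimate the barrier that B3LYP-D3(BJ)/def2-TZVP would give, allowance 0.7 kcal/mol: the sum lay that near in eight of ten or more of the steps counted. With no median added, this step's two barriers, 27.5 kcal/mol and 28.0 kcal/mol, are 0.5 kcal/mol apart; the class's median added gives a sum of 27.8 kcal/mol, 0.2 kcal/mol away: within the allowance. This step belongs to the 108 steps counted.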